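`CC[C@@:5]1(CC#N)[CH2:9][C:1](=O)[O:3]1`

You have four bonds to watch, C9-C1, C5-O3, C9-C5 and O3-C1, in the reaction as drawn: `CC[C@@:5]1(CC#N)[CH2:9][C:1](=O)[O:3]1>>CC[C:5](CC#N)=[CH2:9].O=[C:1]=[O:3]`. The step drawn here, read from left to right, is a loss of carbon dioxide from a beta-lactone ([2+2] cycloreversion to an alkene).

What is the reactant? It is `CC[C@@:5]1(CC#N)[CH2:9][C:1](=O)[O:3]1`, built on a four-membered ring of C5, C9, C1 and O3. Walk round that ring: C5 is joined to C9, C9 to C1, C1 to O3, and O3 back to C5. What sits at these atoms? C5 carries no hydrogen: beyond its two ring bonds it bears an ethyl group and a cyanomethyl group, and it is the stereocentre of the molecule as drawn. C9 is the methylene carbon of the ring, with two hydrogens. C1 bears the carbonyl oxygen, which stands outside the ring. O3 is the ring oxygen, with C1 and C5 as its two neighbours.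

Which bonds go? C9-C1 breaks and C5-O3 breaks, and these two lie opposite each other in the ring. What becomes of the remaining two ring bonds? C9-C5 rises to a double bond, and O3-C1 rises to a double bond. Every bond on this list is already a ring bond in the reactant, and neither the ethyl group nor the cyanomethyl group has a bond on it.

What stands on the right? Two molecules. One is `[CH2:9]=[C:5](CC)CC#N`, an alkene in which C5 bears the ethyl and cyanomethyl groups and C9 is a methylene end. The other is `O=[C:1]=[O:3]`, in which C1 holds O3 and the former carbonyl oxygen by double bonds.

Geometries from B3LYP-D3(BJ)/def2-SVP; on them electronic energies in the gas phase, barriers from the reactant at its lowest located minimum. 35.8 kcal/mol at B3LYP-D3(BJ)/def2-SVP, 33.0 kcal/mol at B3LYP-D3(BJ)/def2-TZVP: this step's barrier moves by -2.8 kcal/mol between the two. Of its class 167 steps are computed alike: for them that move has a median of -3.1 kcal/mol, and eight of ten lie between -3.9 kcal/mol and -2.3 kcal/mol: this step lies inside that span. The barrier at B3LYP-D3(BJ)/def2-SVP with the class's median added came within 0.8 kcal/mol of the barrier at B3LYP-D3(BJ)/def2-TZVP in eight of ten or more of these steps: allow for as much on a next step of the class. For this step too the sum came within the allowance: 32.7 kcal/mol, 0.3 kcal/mol from its barrier at B3LYP-D3(BJ)/def2-TZVP; with nothing added the two barriers lie 2.8 kcal/mol apart; this step is one of the 167 steps counted.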